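Start at the reactant end of the path, and trust only what the drawing shows. The step as drawn is `COC(=O)[c:6]1c(=O)o[cH:2][cH:8][cH:5]1.C[C:7](C)=[CH2:1]>>COC(=O)[C@@:6]12C(=O)O[C@@H:2]([CH:8]=[CH:5]1)[C:7](C)(C)[CH2:1]2`. As drawn, from left to right, this step is a Diels-Alder reaction of a 2-pyrone with an alkene. Count the ring of the first molecule: it holds six atoms, and one of them is oxygen. Now check the neighbours. The ester group stands on C6. C6 is bonded to C5 on one side and to the ring carbonyl carbon on the other. The ring oxygen joins that carbonyl carbon to C2. C2 is bonded to C8, and C8 to C5, which closes the ring. C2, C8 and C5 each carry one hydrogen. In the second molecule, C7 bears two methyl groups and C1 is a methylene end, and the double bond C1-C7 joins them.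

Compare the two sides atom by atom. Two bonds form: C6-C1 and C2-C7. C6 and C2 are the ring atoms that take a new partner, and C1 and C7 are the two atoms of the alkene. C1-C7 drops to a single bond. C6-C5 and C8-C2 drop to single bonds. C5-C8 rises to a double bond. The ring oxygen and the carbonyl carbon stay bonded as they were, and they now bridge C6 and C2. In the drawn product C6 has four carbon neighbours, and C7 has four as well.

No number means anything until its terms are fixed. Unless something else is named, an energy here is an electronic energy at B3LYP-D3(BJ)/def2-SVP in the gas phase, and a barrier is counted from the complex of the two partners. Likewise, by bond order is meant the Wiberg bond order in the IAO basis.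

How far apart are C6 and C1, and C2 and C7, near the start of the stretch? At 2% of the stretch of the path in which the bonds change the electronic energy at B3LYP-D3(BJ)/def2-SVP in the gas phase is 11.5 kcal/mol above the complex of the two partners, with C6-C1 at 2.64 Å (bond order 0.05), C2-C7 at 2.66 Å (0.05).

Where does the transition state lie? The transition state lies at 46% of the stretch of the path in which the bonds change. How high does it stand? The calculation gives a barrier in electronic energy above the complex of the two partners at B3LYP-D3(BJ)/def2-SVP in the gas phase that comes to 23.9 kcal/mol. Beside it stands a barrier in electronic energy above the complex of the two partners at ωB97M-V/def2-TZVP//B3LYP-D3(BJ)/def2-SVP in the gas phase that comes to 26.4 kcal/mol. How far have the two forming bonds got at that point? The two forming bonds have made 39% of their change in bond order at the transition state, on average: by that measure (under 40% early, over 60% late) it is early; where it lies on the way, in per cent of the stretch, is another measure. Along the path the bonds change in one stage.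

What do C6-C1 and C2-C7 show at the next point on the way? At 51% of the stretch of the path in which the bonds change the electronic energy at B3LYP-D3(BJ)/def2-SVP in the gas phase is 23.6 kcal/mol above the complex of the two partners, with C6-C1 at 2.22 Å (bond order 0.41), C2-C7 at 2.11 Å (0.45). The point at 51% of that stretch is not the path's end: its energy stands 40.8 kcal/mol above the minimum at the product end of the path. The step as a whole carries a -17.2 kcal/mol reaction energy in electronic energy between the minima at the two ends of the path at B3LYP-D3(BJ)/def2-SVP in the gas phase. This step's reaction energy is better taken from ωB97M-V/def2-TZVP, which on the same geometries gives -25.2 kcal/mol.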